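The bonds to be made and broken in this step are named by the atom labels of the reaction `CC(C)(C)OC(=O)[C@@:6]1(C)[CH2:2][C:3](=O)[O:1]1>>CC(C)(C)OC(=O)[C:6](C)=[CH2:2].O=[C:3]=[O:1]`. The step drawn here, read from left to right, is a loss of carbon dioxide from a beta-lactone ([2+2] cycloreversion to an alkene). Two bonds break, C2-C3 and C6-O1, and the other two bonds that change, C2-C6 and O1-C3, each rise to a double bond. No bond forms between atoms that are unbonded in the reactant, and no hydrogen atom changes its partner. All four of these bonds lie in the ring of the reactant `CC(C)(C)OC(=O)[C@@:6]1(C)[CH2:2][C:3](=O)[O:1]1`, a four-membered ring of the atoms C6, C2, C3 and O1, in which C6 is bonded to C2, C2 to C3, C3 to O1, and O1 to C6. C3 is the carbonyl carbon of the lactone: beyond its two ring bonds it bears a doubly bonded oxygen atom outside the ring. O1 is the ring oxygen, with one single bond to C3 and one to C6. C2 is a methylene carbon, with two hydrogen atoms beyond its two ring bonds. C6 is a quaternary carbon with a defined configuration as drawn. Beyond its ring bonds to C2 and O1 it bears a methyl group and a tert-butyl ester group, whose carbonyl carbon is bonded directly to C6. The molecule is neutral and carries no formal charges. Cleavage divides the ring into two pairs of atoms, C2 with C6 and C3 with O1. In the alkene `[CH2:2]=[C:6](C)C(=O)OC(C)(C)C`, the new double bond links the terminal methylene carbon C2 to C6, which keeps its methyl and ester groups and has no defined configuration. In carbon dioxide, `O=[C:3]=[O:1]`, C3 bears two doubly bonded oxygen atoms, one of them O1. In this class one molecule passes through the saddle point; level, geometries and harmonic frequencies: B3LYP-D3(BJ)/def2-SVP, gas phase; both barriers count from the reactant at its lowest located minimum. Zero-point energy is what a molecule's vibrations keep at absolute zero; a barrier takes in its change from starting point to saddle point. A correction of -2.5 kcal/mol leads from 34.4 kcal/mol in electronic energy to 31.9 kcal/mol with zero-point energy. 170 reactions counted for the class: a median correction of -2.4 kcal/mol, four in five between -2.8 kcal/mol and -2.0 kcal/mol. What to try on a further reaction of the class: take off 2.4 kcal/mol, allow a margin of 0.4 kcal/mol; at least four cases in five stayed inside that. What the median correction gives here, 32.0 kcal/mol, misses the computed 31.9 kcal/mol by 0.1 kcal/mol: inside the margin.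

How often such an estimate holds was counted on some computed cases of the class; for further cases it may hold less often.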